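What happens to the atoms in this step, and what can it tell me about a further step of its kind?

Read the groups off the drawing first, `C[C:2](C)=[C:5](N)[CH:4]=O>>C[CH:2](C)[C:5](N)=[C:4]=O`: two methyl groups sit on C2, an amino group sits on C5, and C4 bears an oxygen and the hydrogen H4. A carbon-hydrogen bond forms, a carbon-hydrogen bond breaks, a carbon-carbon single bond becomes a double bond and a carbon-carbon double bond becomes a single bond: this step and the other members of its class, steps that start from one molecule, taken from a public data set and computed anew, share this pattern of bonds. Of a structure only the changing bonds, and which of them have an atom in common, decide on membership; 8 non-hydrogen atoms is the largest member's size.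

Now take the reactant slowly. It is an aldehyde with C4 as its carbonyl carbon, and H4 is the aldehyde hydrogen. C5 stands between C4 and C2, and C5 and C2 share the double bond of an alkene. C2 and C4 have no bond to each other, and on the left of the arrow H4 is bonded to C4 alone.

Next come the changes, all in the same step. C4-H4 breaks. C2-H4 forms, a new bond from H4 to the carbon two bonds away from C4 along the chain. C5-C4 rises to a double bond, and C5-C2 drops to a single bond. At the saddle point the reacting atoms C2, H4, C4 and C5 form a ring of four atoms.

The product is a ketene: C4 is doubly bonded to both C5 and its oxygen and bears no hydrogen, and C2 now bears the former H4 as the centre of an isopropyl group on C5.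

In this class one molecule passes through the saddle point; level, geometries and harmonic frequencies: B3LYP-D3(BJ)/def2-SVP; an ideal gas, 298.15 K, 1 atm; barriers count from the minimum at the reactant end of the path. The Gibbs free energy of activation is the electronic barrier plus the changes in zero-point energy and thermal enthalpy, plus the entropy term, which is minus the temperature times the change in entropy. The electronic barrier of this step, 67.2 kcal/mol, becomes 63.4 kcal/mol in free energy: the correction amounts to -3.8 kcal/mol. Counted over 194 of the class's steps, the correction has a median of -3.8 kcal/mol; the middle four fifths reach from -4.5 kcal/mol to -2.9 kcal/mol; the step told here lies inside that range. To estimate a further step of this class, take 3.8 kcal/mol off its electronic barrier and expect to be within 0.9 kcal/mol, as for at least four in five counted steps. Here: 67.2 kcal/mol less 3.8 kcal/mol leaves 63.4 kcal/mol, against 63.4 kcal/mol computed: 0.0 kcal/mol apart, inside the margin.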